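Drawn with labels on the reacting atoms, the step reads `CC[N+:8](=[CH2:6])[O-:1].C[C:4]#[C:7]c1cccnc1>>CC[N:8]1[CH2:6][C:7](c2cccnc2)=[C:4](C)[O:1]1`. On the left, N8 carries an ethyl group and a formal positive charge. It has a double bond to the methylene end C6 and a single bond to O1, which bears the formal negative charge. In the second partner, C4 and C7 are joined by a triple bond; C4 carries a methyl group, and C7 carries a pyridine ring attached through a ring carbon. The step drawn here, read from left to right, is a 1,3-dipolar cycloaddition of a nitrone to an alkyne.

Each partner brings two reacting ends: C6 and O1 from the nitrone, C7 and C4 from the alkyne. The drawing pairs them, C6 with C7 and O1 with C4, so the carbon with the methyl group ends up on oxygen. Two bonds form: C6-C7 and O1-C4. The product holds a five-membered ring. C6-N8 drops to a single bond. C7-C4, a triple bond on the left, stands as the ring double bond on the right. The ethyl group stays on N8, the pyridine ring stays on C7, and neither formal charge remains in the product.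

For the numbers that come next, what follows is electronic energy at B3LYP-D3(BJ)/def2-SVP in the gas phase, with each barrier counted from the complex of the two partners, wherever nothing else is named. Likewise, by bond order is meant the Wiberg bond order in the IAO basis, by charge the IAO charge.

The atoms to watch are C6 and C7 on one side, O1 and C4 on the other. In the calculation, the point at 23% of the stretch of the path in which the bonds change has an electronic energy at B3LYP-D3(BJ)/def2-SVP in the gas phase of 13.7 kcal/mol above the complex of the two partners, with 2.47 Å for C6-C7 (bond order 0.13), 2.26 Å for O1-C4 (0.15).

Where does the transition state lie? The transition state is reached at 43% of the stretch of the path in which the bonds change.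

How high does the transition state stand? The climb comes out as a 17.3 kcal/mol barrier in electronic energy above the complex of the two partners at B3LYP-D3(BJ)/def2-SVP in the gas phase. Beside it stands a 19.6 kcal/mol barrier in electronic energy above the complex of the two partners at ωB97M-V/def2-TZVP//B3LYP-D3(BJ)/def2-SVP in the gas phase.

How far have the forming bonds moved at the transition state? At the transition state the two forming bonds stand, on average, at 32% of their change in bond order; under 40% counts as early and over 60% as late, so it is early; the per cent of the stretch measures something else, the place on the way.

Which of C6-C7 and O1-C4 has come further at the transition state? At the transition state, C6-C7 and O1-C4 are about equally far along.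

Do C6-C7 and O1-C4 change together or one after the other? Along the path C6-C7 and O1-C4 change together. C6-C7 is half changed at 54% of the stretch of the path in which the bonds change, and O1-C4 is half changed at 57% of that stretch.

The same two bonds, C6-C7 and O1-C4, come up once more beyond the transition state. The point at 96% of the stretch of the path in which the bonds change has an electronic energy at B3LYP-D3(BJ)/def2-SVP in the gas phase of 24.7 kcal/mol below the complex of the two partners, with 1.58 Å for C6-C7 (bond order 0.94), 1.44 Å for O1-C4 (0.98). From the point at 96% of that stretch the energy has 16.1 kcal/mol yet to fall to the minimum at the product end of the path. The step has a reaction energy of -40.8 kcal/mol in electronic energy between the minima at the two ends of the path at B3LYP-D3(BJ)/def2-SVP in the gas phase.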